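`CO[C:6]1=[CH:5]C[CH:4]=[CH:9]1.C[CH:1]=[O:2]`

Six atoms carry every change of this step: C1 and O2 of the aldehyde `C[CH:1]=[O:2]`, and C4, C9, C6 and C5 of the methoxy-substituted cyclopentadiene `CO[C:6]1=[CH:5]C[CH:4]=[CH:9]1`. At the saddle point these reacting atoms close into a ring of six, and its shape is exo.

What happens around that ring can be read from the drawn structures. C4-C1 forms and C5-O2 forms. C4-C9 drops to a single bond, and C6-C5 drops to a single bond. C9-C6 rises to a double bond. C1-O2 drops to a single bond. The methoxy group stays on C6 throughout, and the methyl group stays on C1. The outcome is the bicyclic ether `CO[C:6]1=[CH:9][C@H:4]2C[C@@H:5]1[O:2][C@@H:1]2C`, in which O2 links C5 to C1.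

Where do the structures come from? The saddle point, the two reactants and the product were each optimised at B3LYP-D3(BJ)/def2-SVP in the gas phase. Every other level named below is a single point on those same structures.

What is open, then? How high is the barrier at the level of the geometries? What do the other three levels make of the same saddle point? What does each of them give for the reaction energy? By how much does each barrier differ from the first?

A convention comes before any energy: energies are given in electronic energy at B3LYP-D3(BJ)/def2-SVP in the gas phase, unless something else is named, and a barrier is counted from the separated molecules.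

For the height of the barrier, on the geometries optimised at B3LYP-D3(BJ)/def2-SVP, the saddle point's and those of the minima on both sides, the barrier in electronic energy above the separated molecules in the gas phase comes to 21.8 kcal/mol at B3LYP-D3(BJ)/def2-SVP, 28.4 kcal/mol at B3LYP/def2-SVP, 23.0 kcal/mol at M06-2X/6-31G(d) and 27.8 kcal/mol at ωB97X-D/def2-TZVP.

The reaction energies have a paragraph of their own. The level of the geometries yields a reaction energy in electronic energy between the separate, relaxed molecules of the two sides at B3LYP-D3(BJ)/def2-SVP in the gas phase that comes to -9.1 kcal/mol. The same functional taken bare of its added term has a reaction energy in electronic energy between the separate, relaxed molecules of the two sides at B3LYP/def2-SVP//B3LYP-D3(BJ)/def2-SVP in the gas phase that comes to -3.0 kcal/mol. Next stands a reaction energy in electronic energy between the separate, relaxed molecules of the two sides at M06-2X/6-31G(d)//B3LYP-D3(BJ)/def2-SVP in the gas phase that comes to -16.2 kcal/mol. The fourth level returns a reaction energy in electronic energy between the separate, relaxed molecules of the two sides at ωB97X-D/def2-TZVP//B3LYP-D3(BJ)/def2-SVP in the gas phase that comes to -8.3 kcal/mol.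

There remain the differences in the barrier, in the same order of levels. To begin, set against B3LYP-D3(BJ)/def2-SVP, B3LYP/def2-SVP//B3LYP-D3(BJ)/def2-SVP raises the barrier, counted from the separated molecules, by 6.6 kcal/mol, both in electronic energy in the gas phase. Then, set against B3LYP-D3(BJ)/def2-SVP, M06-2X/6-31G(d)//B3LYP-D3(BJ)/def2-SVP raises the barrier, counted from the separated molecules, by 1.2 kcal/mol, both in electronic energy in the gas phase. And finally, set against B3LYP-D3(BJ)/def2-SVP, ωB97X-D/def2-TZVP//B3LYP-D3(BJ)/def2-SVP raises the barrier, counted from the separated molecules, by 6.0 kcal/mol, both in electronic energy in the gas phase.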